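Every bond stays in place across this step, and start and end share one drawing: `[O:1]=[C:2]([N:3]1[CH2:6]CC(C[CH2:7]1)N1C(=O)Nc2ccccc2C1)[NH:5][C@@H:4]1CCCN(C1=O)Cc1ccccc1`. What happens here is a rotation about the bond from carbon to nitrogen in a urea. The axis joins the carbonyl carbon C2, which carries O1, to N3, the nitrogen of a saturated six-membered ring. C6 and C7 are the ring carbons on N3, and they make handy markers for the turn. The far carbon of that ring holds a nitrogen of a further cyclic urea, fused to a benzene ring. On the other side of C2 sits N5, which carries a hydrogen and leads to the stereocentre C4. That carbon belongs to a six-membered lactam whose nitrogen bears a benzyl group. A neural network potential named OrbMol v2 provided both energies and geometries.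

Questions for the walk: which marker faces O1 at each end? How do C6 and C7 sit at the top? Does N3 stay flat or fold? What happens to C2-N3 and to its partner C2-N5? What does the climb cost, and do the two ends differ in energy?

Markers first. At the outset C6 stands on the side of O1, and at the finish C7 does. At the top C6 and C7 straddle the carbonyl plane and lean toward O1. Now the torsions. The torsion O1-C2-N3-C6 reads 59° at the top, against about 5° at the outset and about 160° at the finish. The dihedral angle O1-C2-N3-C7 moves from about 175° at the outset to -70° at the top and to about 15° at the finish. Next, the geometry at the nitrogen. The total of the bond angles around N3 goes from 359° at the outset to about 340° at the top and to 351° at the finish. Then the bonds at C2. C2-N3 passes from 1.37 Å through 1.43 Å at the top to 1.38 Å. At the outset C2-N5 is 1.38 Å, at the top 1.35 Å, at the finish 1.38 Å. OrbMol v2 aims to copy ωB97M-V in def2-TZVPD. At the top the tilt about C2-N5, counted from flat, comes to about 5°; it is about 15° at the outset and about 10° at the finish. On to the energies. Gas-phase electronic energy is meant, counted from the starting minimum. This turn has a barrier of 10.7 kcal/mol. The path began from a single initial conformer. The end minus the start comes to 0.7 kcal/mol, and the two count as level. Just one of the two paths over the top was followed.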